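`[Pd:5]([C@@H:4]([CH2:1]c1cccc(c1NNC(=O)c1cc2c(nccc2)cc1)Br)C(OC)=O)(<-[P:3](C)(c1ccccc1)C)[Cl:2]`

The methyl ester on C4, the aryl ring on C1 with its bromine, and the hydrazide chain leading to the quinoline all come through this step untouched. The change is confined to the metal and the carbon pair next to it, as the drawing of the step sets out: `[Pd:5]([C@@H:4]([CH2:1]c1cccc(c1NNC(=O)c1cc2c(nccc2)cc1)Br)C(OC)=O)(<-[P:3](C)(c1ccccc1)C)[Cl:2]>>[PdH:5]<-1(<-[CH:1](c2c(NNC(=O)c3ccc4ncccc4c3)c(Br)ccc2)=[CH:4]1C(=O)OC)([Cl:2])<-[P:3](C)(C)c1ccccc1`

What happens here is the loss of a beta hydrogen from a palladium alkyl to the metal. In the starting complex Pd5 carries dimethylphenylphosphine and chloride. The source of energies and structures is the neural network potential OrbMol v2. In the starting complex the metal is bonded to C4, the carbon bearing the ester, and C1, bearing the aryl ring, is its neighbour. On that ring the hydrazide chain stands next to C1, and the bromine next to the chain. As drawn, Pd5-H1 forms, and C1-H1 breaks; C1 joins Pd5 as part of the bound alkene.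

What does the drawing omit at the start? The drawing leaves it out, but at the start H1 and C1 are already held by Pd5, an agostic contact. Which groups face each other across the metal? At the start C4 stands across Pd5 from P3, at the end the former H1 from Cl2, and no rearranged form was examined. This is a single step of the cycle, from a complex taken as already formed. How do the ester and the aryl ring lie on the alkene? At the end the two groups on the bound alkene stand on opposite sides of the double bond.

How far along is the hydrogen at the top? At the outset C1-H1 is 1.22 Å, at the top 1.67 Å, and at the top Pd5-H1 is 1.56 Å, at the finish 1.53 Å. Does the metal let go of either carbon on the way? Pd5-C1 is 2.28 Å at the outset and 2.24 Å at the top, and Pd5-C4 comes to 2.15 Å at the top, against 2.05 Å at the outset and 2.29 Å at the finish. How does the link between the carbons respond? C4-C1 is 1.48 Å at the outset, 1.41 Å at the top and 1.37 Å at the finish. What do the ligands that remain on the metal do? Pd5-Cl2 passes from 2.31 Å at the outset to 2.35 Å at the top and to 2.41 Å at the finish, and Pd5-P3 comes to 2.29 Å at the top, against 2.34 Å at the outset and 2.24 Å at the finish.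

OrbMol v2 approximates ωB97M-V/def2-TZVPD, and a small network taught at that level on like steps corrected the electronic energies. Electronic energies include no zero-point energy, while a hydrogen moves in this step. Counting starts at the first minimum, in gas-phase electronic energy. On the way to the top the system crosses a 2.2 kcal/mol barrier. A single initial conformer lies behind the barrier. The step ends 3.1 kcal/mol below its start, and in one direction, forward or back, the barrier is near the error of the method.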